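`N#Cc1cccc([C:5](=[S:9])[O:1][c:4]2ccccc2)c1`

Bonds to make and break: C4-S9 and C4-O1, in `N#Cc1cccc([C:5](=[S:9])[O:1][c:4]2ccccc2)c1>>N#Cc1cccc([C:5]([S:9][c:4]2ccccc2)=[O:1])c1`. The step drawn here, read from left to right, is a 1,3 shift of an aryl group from oxygen to sulfur in O-aryl thiono compounds.

The reactant is a thiono ester, one neutral molecule with two benzene rings. The acid side is a benzene ring with a cyano group, and the ring carbon holding that group stands meta to the ring carbon holding C5. C5 lies outside both rings and has three neighbours: that ring carbon, S9 through a double bond, and O1 through a single bond. S9 is terminal, bonded to C5 alone. O1 has two neighbours, C5 and C4, and bridges the thiocarbonyl carbon to the second ring. C4 is a ring carbon of that plain phenyl ring, with O1 as its one substituent and two ring carbons beside it. Read along the chain, S9, C5, O1 and C4 are four atoms in a row. S9 and C4 stand at the two ends, unbonded in the reactant.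

In the step, C4-S9 forms and C4-O1 breaks. C5-S9 drops to a single bond, and O1-C5 rises to a double bond. The product is a thiol ester, an isomer of the reactant. New in it: C4 now bears S9, S9 links C5 to the phenyl ring, and O1 is a terminal carbonyl oxygen on C5.

The class here is one where one molecule passes through the saddle point; the barriers stand above the reactant at its lowest located minimum, and B3LYP-D3(BJ)/def2-SVP supplied energies, geometries and harmonic frequencies, for an ideal gas at 298.15 K and 1 atm. From electronic to Gibbs free energy a barrier adds three changes: zero-point energy, thermal enthalpy, and entropy times minus the temperature. This step's barrier goes from 42.7 kcal/mol in electronic energy to 42.1 kcal/mol in free energy: by -0.6 kcal/mol. 253 steps counted for the class: a median correction of -1.1 kcal/mol, four in five between -1.8 kcal/mol and -0.4 kcal/mol; this step's correction lies inside that range. Expect a further step's barrier in free energy to be its electronic barrier less 1.1 kcal/mol, with a margin of 0.7 kcal/mol, as in at least four of five counted steps of the class. What the median correction gives here, 41.6 kcal/mol, misses the computed 42.1 kcal/mol by 0.5 kcal/mol: inside the margin.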